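`CN(C)C(=O)[C@@:8](C)([C:6](=[O:1])[O-:9])[N+:4](=O)[O-]`

Four groups sit on C8 as drawn: a methyl group, a dimethylamide group whose carbonyl carbon is bonded directly to C8, a nitro group attached through N4, and a carboxylate group attached through C6. The carboxylate carries O1 as its doubly bonded oxygen and O9 as its formally negative oxygen, while N4 bears a formal positive charge with one formally negative oxygen beside it. The whole species is therefore a monoanion.

The step as drawn is `CN(C)C(=O)[C@@:8](C)([C:6](=[O:1])[O-:9])[N+:4](=O)[O-]>>CN(C)C(=O)[C:8](C)=[N+:4]([O-])[O-].[C:6](=[O:1])=[O:9]`. The step drawn here, read from left to right, is a loss of carbon dioxide from a nitroacetate anion. The drawing shows C6-C8 breaking, and C6 ends up bonded only to O1 and O9. O9-C6 rises to a double bond, and C8-N4 rises to a double bond in the other fragment. The product on that side has two formally negative oxygens on N4, and C8 keeps its methyl and dimethylamide groups.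

From these structures the forecaster reasoned that the electron pair left on C8 would pass into the nitro group. It argued that the dimethylamide carbonyl would serve as a second conjugated acceptor. The forecaster expected these two groups to bring the barrier down. The reaction energy was expected to be clearly downhill because the fragments would gain a very stable carbon dioxide molecule and a strongly delocalized anion.

The level is ωB97M-V/def2-TZVP//B3LYP-D3(BJ)/ma-def2-SVP (with p functions on hydrogen) in a conductor-like polarizable continuum model of water, the energies are given in electronic energy and a barrier is counted from the reactant at its lowest located minimum, unless something else is named; the geometries were optimised in that medium too. The calculation finds a barrier of 12.5 kcal/mol at ωB97M-V/def2-TZVP//B3LYP-D3(BJ)/ma-def2-SVP (with p functions on hydrogen) in a conductor-like polarizable continuum model of water, in electronic energy, above the reactant at its lowest located minimum. On the height of the saddle point, the blind forecast of 17.0 kcal/mol for the barrier in electronic energy above the reactant at its lowest located minimum at ωB97M-V/def2-TZVP//B3LYP-D3(BJ)/ma-def2-SVP (with p functions on hydrogen) in a conductor-like polarizable continuum model of water proved 4.5 kcal/mol too high. The path supplies a starting point of its own, with a barrier of 12.5 kcal/mol at ωB97M-V/def2-TZVP//B3LYP-D3(BJ)/ma-def2-SVP (with p functions on hydrogen) in a conductor-like polarizable continuum model of water, in electronic energy, above the minimum at the reactant end of the path.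

Turning to the level of theory, with the saddle point and the minima on both sides kept as optimised at B3LYP-D3(BJ)/ma-def2-SVP (with p functions on hydrogen), the barrier in electronic energy above the reactant at its lowest located minimum in a conductor-like polarizable continuum model of water comes to 8.5 kcal/mol at B3LYP-D3(BJ)/ma-def2-SVP (with p functions on hydrogen), 6.7 kcal/mol at B3LYP-D3(BJ)/def2-TZVP, 11.2 kcal/mol at M06-2X/def2-TZVP and 12.5 kcal/mol at ωB97M-V/def2-TZVP. The solvent shifts come last. Going from the gas phase to a conductor-like polarizable continuum model of dichloromethane at B3LYP-D3(BJ)/ma-def2-SVP (with p functions on hydrogen), both on the geometries optimised in a conductor-like polarizable continuum model of water, in electronic energy, raises the barrier, counted from the reactant at its lowest located minimum, by 8.2 kcal/mol. With a second medium, going from the gas phase to a conductor-like polarizable continuum model of acetonitrile at B3LYP-D3(BJ)/ma-def2-SVP (with p functions on hydrogen), both on the geometries optimised in a conductor-like polarizable continuum model of water, in electronic energy, raises the barrier, counted from the reactant at its lowest located minimum, by 9.2 kcal/mol. With a third, going from the gas phase to a conductor-like polarizable continuum model of water at B3LYP-D3(BJ)/ma-def2-SVP (with p functions on hydrogen), both on the geometries optimised in a conductor-like polarizable continuum model of water, in electronic energy, raises the barrier, counted from the reactant at its lowest located minimum, by 9.4 kcal/mol.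

The step ends with a 2.3 kcal/mol reaction energy at ωB97M-V/def2-TZVP//B3LYP-D3(BJ)/ma-def2-SVP (with p functions on hydrogen) in a conductor-like polarizable continuum model of water, in electronic energy, between the minima at the two ends of the path. The calculation also records a 0.1 kcal/mol reaction energy at B3LYP-D3(BJ)/ma-def2-SVP (with p functions on hydrogen) in a conductor-like polarizable continuum model of water, in electronic energy, between the minima at the two ends of the path. The step carries a 6.0 kcal/mol reaction energy at ωB97M-V/def2-TZVP//B3LYP-D3(BJ)/ma-def2-SVP (with p functions on hydrogen) in a conductor-like polarizable continuum model of water, in electronic energy, between the separate, relaxed molecules of the two sides. The blind forecast of -10.0 kcal/mol for the reaction energy in electronic energy between the separate, relaxed molecules of the two sides at ωB97M-V/def2-TZVP//B3LYP-D3(BJ)/ma-def2-SVP (with p functions on hydrogen) in a conductor-like polarizable continuum model of water proved 16.0 kcal/mol too low.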